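`[Cu:2]<-1(<-[P:5](C(C)(C)C)(C(C)(C)C)C(C)(C)C)([B:3]2OCCO2)<-[CH:1](=[CH2:4]1)CSc1c2cnn(c2ncn1)Cc1ccccc1Cl`

The groups that sit next to copper Cu2 can be read directly from the drawing: `[Cu:2]<-1(<-[P:5](C(C)(C)C)(C(C)(C)C)C(C)(C)C)([B:3]2OCCO2)<-[CH:1](=[CH2:4]1)CSc1c2cnn(c2ncn1)Cc1ccccc1Cl>>[Cu:2](<-[P:5](C(C)(C)C)(C(C)(C)C)C(C)(C)C)[C@H:1](CSc1c2cnn(Cc3c(Cl)cccc3)c2ncn1)[CH2:4][B:3]1OCCO1`. An arrow shows a ligand atom that lends electrons to the metal, and neighbouring carbons with arrows are held side-on as one unit. The ligands on Cu2 at the start include tri-tert-butylphosphine and a boryl group, and alongside them sits the alkene C1-C4. Boron B3 belongs to a dioxaborolane ring, and C1 carries a thioether side chain ending in a chlorobenzyl-substituted pyrazolopyrimidine. What kind of step is this? The step is an insertion of an alkene into a copper-boron bond that leaves copper on the inner carbon. By the drawing, C4-B3 forms while Cu2-B3 and Cu2-C4 break. How were the figures obtained? The neural network potential OrbMol v2 produced energies and structures; OrbMol v2 approximates ωB97M-V/def2-TZVPD, and a small network trained at this level on like steps corrected geometries and energies alike. The direction of addition was set by the drawing and not found by the calculation, and the direction that puts Cu2 on C4 is not told here. No other reactive group of the molecule was tested. The complex was taken as a singlet throughout.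

The forecaster saw the structures, the type of step, the method and a remark on the start, but no number. The forecaster reasoned that the boryl group on Cu2 was a strong donor with an empty boron orbital, and that the pi electrons of C1-C4 would flow into that orbital as C4 attacked B3, while the electrons of Cu2-B3 shifted to make a sigma bond to C1. It pictured the saddle point as a compact ring-like arrangement of Cu2, B3, C4 and C1. It judged the boron ring small, unhindered and fairly electrophilic, which it took to lower the barrier, and it reasoned that placing boron on the unsubstituted terminal carbon C4 avoided steric clash. It also expected the electron-withdrawing sulfur-bearing methylene to stabilise the copper-bound carbon C1. The forecaster judged that the bulky phosphine crowded the starting complex and weakened the hold on the alkene, so that less stabilisation had to be lost on the way up and the move to a linear product relieved the strain. It therefore expected a modest barrier and a clearly exothermic step, as strong sigma bonds from carbon to boron and to copper replaced a copper-boron bond and a pi bond. It placed the saddle point early to moderately along the path, with boron still in contact with copper while C4 engaged it.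

What did the calculation find? Values are gas-phase electronic energy, measured from the starting minimum. The step passes over an 11.1 kcal/mol barrier. One starting conformer underlies the barrier. On the barrier the forecaster offered 10.0 kcal/mol, which is 1.1 kcal/mol too low. The same saddle point presents a barrier of 33.3 kcal/mol for the way back. Where does the step end? Counted from the start, the final form is 22.2 kcal/mol lower. On end minus start the forecaster said -25.0 kcal/mol, which is 2.8 kcal/mol too low. Which distances follow boron on its move from copper to carbon? At the start Cu2-B3 is 2.04 Å, at the transition state 2.06 Å. For Cu2-B3 in the transition state the forecast stood at 2.15 Å, 0.09 Å too long. At the end C4-B3 stands at 1.56 Å. The saddle-point length of C4-B3 is left out, as the method fixes it less well. Cu2-C4 is 2.03 Å at the start, 1.99 Å at the transition state and 2.88 Å at the end. How does the alkene itself respond? C1-C4 runs from 1.39 Å at the start to 1.48 Å at the saddle point and to 1.54 Å at the end. And what of the remaining contacts on the metal? At the transition state Cu2-C1 measures 2.00 Å; it is 2.11 Å at the start and 1.96 Å at the end. Cu2-P5 comes to 2.19 Å at the transition state, against 2.28 Å at the start and 2.23 Å at the end.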